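Which bonds have to be made and which broken in `CCC(=O)[N-:4][N+:1](C)=[CH2:9].Cl[C:7]#[CH:8]>>CCC(=O)[N:4]1[N:1](C)[CH2:9][C:7](Cl)=[CH:8]1`? C9-C7 and N4-C8 are the two that form. No bond breaks outright: C9-N1 drops to a single bond and C7-C8 drops to a double bond.

What does each partner bring? The reactant `[CH2:9]=[N+:1](C)[N-:4]C(=O)CC` brings a chain of three heavy atoms, C9, N1 and N4. C9 is a methylene end, double-bonded to N1. N1 bears a methyl group and the formal positive charge. N4 bears the propanoyl group and the formal negative charge. The reactant `[CH:8]#[C:7]Cl` brings the two carbons of a triple bond: C7 bears the chlorine and C8 bears a hydrogen.

Which atom meets which? The two ends of the chain are C9 and N4, and the two ends of the triple bond are C7 and C8. C9 meets C7, the carbon with the chlorine, and N4 meets C8, the carbon with the hydrogen. N1 stands in the middle of the chain and takes on no new partner. The nitrogen-nitrogen bond stays a single bond, and the carbon-chlorine bond stays as it is drawn.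

What stands at the end? The product `CCC(=O)[N:4]1[CH:8]=[C:7](Cl)[CH2:9][N:1]1C` holds every atom of both partners and carries a five-membered ring. N1 still bears the methyl group and N4 still bears the propanoyl group. C9 is now a ring methylene between N1 and C7. The chlorine stands on C7, which is double-bonded to C8, and C8 keeps its hydrogen and is bonded to N4. Both nitrogens are neutral as drawn, and the product carries no formal charge.

How high is the barrier to this step?

Each number in a solvent rests on single points at the gas-phase geometries, in electronic energy at B3LYP-D3(BJ)/def2-SVP, and is set against the gas phase; the barrier is counted from the complex of the two partners; up to 0.5 kcal/mol counts as about the same. For this step the calculation finds a barrier of 11.4 kcal/mol in the gas phase.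

Acetonitrile raises the barrier by 1.0 kcal/mol in the conductor-like model and leaves it unchanged to the tenth of a kcal/mol in SMD: the second counts as about the same as in the gas phase. Toluene raises the barrier by 0.6 kcal/mol in the conductor-like model and lowers it by 0.1 kcal/mol in SMD: the second counts as about the same as in the gas phase. Between the two solvents in the conductor-like model the barrier differs by 0.4 kcal/mol, which counts as about the same.

By charge is meant the IAO charge. The labelled atoms are the two nitrogens N1 and N4, the methylene carbon C9 and the two carbons of the triple bond, C7 and C8; at them C9-C7 and N4-C8 form, C9-N1 drops to a single bond and C7-C8 drops to a double bond. Signs aside, the labelled atoms bear 0.16 e less charge at the transition state than at the reactant end of the path. Take 100 steps computed alike whose labelled atoms bear over 0.10 e less charge, signs aside, at the transition state: acetonitrile in the conductor-like model lowers the barrier in 31 of them, leaves it about the same in 38 and raises it in 31; this step is among the 31 with the higher barrier; in SMD acetonitrile leaves this step's barrier about the same.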